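`C[SiH:5](C)[CH2:3][C:1](C1CCCC1)=[O:4]>>C[SiH:5](C)[O:4][C:1](C1CCCC1)=[CH2:3]`

`C[SiH:5](C)[CH2:3][CH:1]=[O:4]>>C[SiH:5](C)[O:4][CH:1]=[CH2:3]`

The pair shown is made of two reactions of a single class: each time, from left to right as drawn, a 1,3-shift of a silyl group from carbon to oxygen.

Both reactions share one set of four reacting atoms: C1, C3, O4 and Si5. On the left-hand side of the cyclopentyl member and of the hydrogen member alike, Si5 is the silicon of a dimethylsilyl group, bearing two methyl groups and one hydrogen, and it is bonded to the methylene carbon C3. C3 is bonded to C1, and C1 carries O4 as a carbonyl oxygen. The left-hand side of the cyclopentyl member is a ketone, that of the hydrogen member an aldehyde. On the right-hand side, each member is a silyl enol ether: Si5 stands on O4, and C3 is a methylene end. The new bond is Si5-O4, and Si5-C3 is lost. C3-C1 rises to a double bond, and C1-O4 drops to a single bond. The one group that is changed sits on C1, an atom whose bonds change, on both sides of each reaction. In the cyclopentyl member, C1 bears the cyclopentyl group through one ring carbon; in the hydrogen member, C1 bears a hydrogen atom at that place. The cyclopentyl group is a saturated ring of five carbon atoms.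

The four reaction energies are electronic energies, computed for the gas phase; both reaction energies are defined alike: the difference between the reactant and the product, each at its lowest located minimum, with the left-hand side subtracted; which member has the lower, that is the more negative, reaction energy is said only for differences above 1.0 kcal/mol; the structures of reactants and products were optimised once, at B3LYP-D3(BJ)/def2-SVP, and both levels use them. At B3LYP-D3(BJ)/def2-SVP, -7.1 kcal/mol is computed as the reaction energy of the cyclopentyl member, -9.5 kcal/mol as that of the hydrogen member: the hydrogen member is lower in reaction energy by 2.4 kcal/mol. For the reaction energy at B3LYP-D3(BJ)/def2-TZVP the calculation returns -9.5 kcal/mol for the cyclopentyl member and -11.7 kcal/mol for the hydrogen member: a difference of 2.2 kcal/mol, and the hydrogen member lies lower. Run the hydrogen member's reaction forwards and the cyclopentyl member's backwards, on paper: the energy of that exchange is the hydrogen member's reaction energy less the cyclopentyl member's. The shifts from B3LYP-D3(BJ)/def2-SVP to B3LYP-D3(BJ)/def2-TZVP are -2.4 kcal/mol (the cyclopentyl member) and -2.2 kcal/mol (the hydrogen member): the difference goes from -2.4 kcal/mol to -2.2 kcal/mol, a change of 0.2 kcal/mol. For this class the count runs over 196 pairs, which draw on 185 reactions: a reaction energy shifts by 2.4 kcal/mol in the median, a difference by 0.5 kcal/mol (sizes only); eight in ten differences change by 0.8 kcal/mol at most; ranking is possible at B3LYP-D3(BJ)/def2-SVP for 145 pairs: at B3LYP-D3(BJ)/def2-TZVP the ranking comes out the same in 132, opposite in none, too close to call in 13; the pairs counted for the class include this pair. In the case of one more pair from this class, take the difference as it stands at B3LYP-D3(BJ)/def2-SVP and use that value at B3LYP-D3(BJ)/def2-TZVP: eight pairs out of ten stay within 0.8 kcal/mol; the lower member stays the lower in 132 of 145 pairs that can be ranked; for a single reaction energy the median shift is 2.4 kcal/mol: at least twice a difference's 0.5 kcal/mol; the counts compare one setting with the other and give no verdict on either level. This pair's own difference changes by 0.2 kcal/mol between the two settings, within the rule's 0.8 kcal/mol; and the hydrogen member keeps the lower reaction energy from B3LYP-D3(BJ)/def2-SVP to B3LYP-D3(BJ)/def2-TZVP.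

How often such an estimate holds was counted on some computed cases of the class; for further cases it may hold less often.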